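What sits on the atoms that react? The reaction of the methyl member, as drawn, is `CC(=O)/[CH:4]=[N+:6](\C)[CH2-:5].C[CH:7]=[CH2:3]>>CC(=O)[C@H:4]1[N:6](C)[CH2:5][CH2:3][C@H:7]1C`. The dipole `[CH2-:5]/[N+:6](C)=[CH:4]/[C:8](C)=O` carries an acetyl group on C4, a methyl group on N6 and two hydrogens on the methylene end C5. The alkene `[CH2:3]=[CH:7]C` has a bare methylene end at C3 and a methyl group on C7. Two bonds form, C4-C7 and C5-C3, and C7-C3 and C4-N6 each drop to a single bond. The product `CC(=O)[C@@H]1[C@H](C)CCN1C` holds a five-membered ring with one nitrogen in it.

What is changed? The cyanomethyl member takes the alkene `[CH2:3]=[CH:7]CC#N`, with a cyanomethyl group in place of the methyl group on C7, and its reaction is `C/[N+:6]([CH2-:5])=[CH:4]\[C:8](C)=O.N#CC[CH:7]=[CH2:3]>>C[N:6]1[CH2:5][CH2:3][C@H:7](CC#N)[C@@H:4]1[C:8](C)=O`. The dipole stays `[CH2-]/[N+](C)=C/C(C)=O`. The varied group stands directly on an atom that gains a bond. The cyano group is joined to C7 through one methylene.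

What should such a change do? The forecaster reasoned that a methyl group would slightly raise the alkene's unoccupied orbital. The forecaster expected the cyano group to pull electron density through the methylene and lower that orbital. It reasoned that the frontier gap to the dipole would narrow. The forecaster also expected an attractive contact between the cyano group and the dipole. It thought the extra size of the group would cost little. The forecaster concluded that the cyanomethyl member would have the lower barrier, and it guessed how wide the gap would be.

Unless the sentence names something else, read every energy as electronic energy at ωB97M-V/def2-TZVP on geometries from B3LYP-D3(BJ)/def2-SVP in the gas phase and every barrier as measured from the separated molecules. The members are compared by their endo transition states, and the exo ones are left out. The blind forecast that the cyanomethyl member would have the lower barrier holds: the barrier in electronic energy above the separated molecules at ωB97M-V/def2-TZVP//B3LYP-D3(BJ)/def2-SVP in the gas phase for the methyl member, 5.5 kcal/mol, is higher than that for the cyanomethyl member, 3.1 kcal/mol. On the size of the gap, the blind forecast of 1.5 kcal/mol for the gap by which the cyanomethyl member would lie below the other, both barriers taken in electronic energy above the separated molecules at ωB97M-V/def2-TZVP//B3LYP-D3(BJ)/def2-SVP in the gas phase, came out 0.9 kcal/mol too small, which counts as a hit. Member against member, the barrier in electronic energy above the separated molecules at ωB97M-V/def2-TZVP//B3LYP-D3(BJ)/def2-SVP in the gas phase of the cyanomethyl member lies 2.4 kcal/mol below that of the methyl member.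

Now the saddle points. By bond order is meant the Wiberg bond order in the IAO basis, at B3LYP-D3(BJ)/def2-SVP. The varied group stands on C7. The bond to ask about is C4-C7, and then C5-C3. How far has each come in the two members? The two members are about the same in the mean share of their change in bond order that the two forming bonds have made, the share of its change in bond order that C4-C7 has made and the share of its change in bond order that C5-C3 has made, all at the transition state. And where on the path do these saddle points stand? The transition state is early in both members. How evenly do the two forming bonds change? The synchronicity at the transition state of the cyanomethyl member, 0.72, is smaller than that at the transition state of the methyl member, 0.78.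

Where does the step end? The reaction energy in electronic energy between the separate, relaxed molecules of the two sides at ωB97M-V/def2-TZVP//B3LYP-D3(BJ)/def2-SVP in the gas phase for the cyanomethyl member, -61.1 kcal/mol, is lower than that for the methyl member, -60.0 kcal/mol.

A last question concerns the method. What do the barriers look like on the level that made the geometries? The barrier in electronic energy above the separated molecules at B3LYP-D3(BJ)/def2-SVP in the gas phase for the methyl member, 1.2 kcal/mol, is higher than that for the cyanomethyl member, -2.3 kcal/mol.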